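`COC[C:2]#[N+:9][N-:8][C:10](C)=[C:4](C)[CH3:6]`

C2 carries a methoxymethyl group, C6 is a methyl group on C4, and C4 bears a second methyl group beside it: `COC[C:2]#[N+:9][N-:8][C:10](C)=[C:4](C)[CH3:6]>>COC/[CH:2]=[N:9]/[N:8]=[C:10](/C)[C:4](C)=[CH2:6]`. As drawn, from left to right, this step is a [1,6] shift of hydrogen from a methyl group, cis to the dipole on the far carbon of the vinyl group, to the nitrile carbon of an N-vinyl nitrile imine, giving an azine. This shift is one of two rival steps of this nitrile imine, and this calculation does not show it to beat the other, ring closure to a 4H-pyrazole. The reactant is neutral overall, with a formal positive charge on N9 and a formal negative charge on N8. C2 is triple-bonded to N9, N8 is singly bonded to C10, and C10 carries its own methyl group and is double-bonded to C4. H6 is one of the three hydrogens on C6. The bond H6-C6 breaks, and the new bond H6-C2 forms. C6-C4 rises to a double bond. C4-C10 drops to a single bond. C10-N8 rises to a double bond. N9-C2 drops to a double bond. In the product, C2 bears the former H6 beside the methoxymethyl group, C6 is a methylene end, and the two formal charges are gone. Barriers from the reactant at its lowest located minimum, in electronic energy, in the gas phase, on geometries optimised at B3LYP-D3(BJ)/def2-SVP. This step's barrier reads 24.6 kcal/mol at B3LYP-D3(BJ)/def2-SVP and 25.1 kcal/mol at B3LYP-D3(BJ)/def2-TZVP, a move by +0.5 kcal/mol. Over 99 steps of the class, computed alike, that change has a median of +0.5 kcal/mol; its middle eight tenths run from +0.3 kcal/mol to +1.0 kcal/mol: this step lies inside that span. In the median the class hardly moves, by +0.5 kcal/mol: what matters is the allowance; the class's median added to the barrier at B3LYP-D3(BJ)/def2-SVP estimates the barrier at B3LYP-D3(BJ)/def2-TZVP for a next step computed alike, 0.5 kcal/mol being the allowance: no fewer than eight of ten counted steps lay within the allowance. Taken as it is, this step's barrier at B3LYP-D3(BJ)/def2-SVP misses the one at B3LYP-D3(BJ)/def2-TZVP by 0.5 kcal/mol; the sum with the median is 25.1 kcal/mol, 0.0 kcal/mol the distance left: within the allowance. The 99 steps counted include this step.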